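`[CH2:9]=[NH+:4][CH2-:6].[H]/N=[CH:1]\N`

Three bonds carry this step. C6-C1 forms, C9-H1 forms, and C1-H1 breaks. The two molecules that enter are `[CH2:9]=[NH+:4][CH2-:6]` and `[H]/N=[CH:1]\N`. In the former, N4 bears a formal positive charge and joins two methylene ends, C9 and C6, of which C6 is drawn with the negative charge. In the latter, C1 carries H1, an amino group and an imine nitrogen. C1 gives up its hydrogen to C9 and takes C6 in exchange, so the product `[H]/N=[C:1](\N)[CH2:6][NH:4][CH3:9]` holds a chain from C1 through C6 and N4 to a methyl group at C9, with no formal charges left. As drawn, C9-N4 drops to a single bond. At the saddle point the reacting atoms C1, C6, N4, C9 and H1 form a ring of five atoms.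

The case is of interest to a review for a narrow reason: the stationary points were optimised once, at B3LYP-D3(BJ)/def2-SVP, and the other levels are single points on those structures. How high is the barrier at the geometry's own level, and what does each other level give for it? A convention is needed before any energy is quoted: barriers are counted from the separated molecules; unless something else is named they are given in electronic energy, in the gas phase, at B3LYP-D3(BJ)/def2-SVP. For the transfer of H1 and the joining of C6 to C1, the calculation gives an 18.3 kcal/mol barrier in electronic energy above the separated molecules at B3LYP-D3(BJ)/def2-SVP in the gas phase. The level named alike apart from the dispersion term comes next, and the calculation gives a 23.4 kcal/mol barrier in electronic energy above the separated molecules at B3LYP/def2-SVP//B3LYP-D3(BJ)/def2-SVP in the gas phase. In terms of the shift, set against B3LYP-D3(BJ)/def2-SVP, B3LYP/def2-SVP//B3LYP-D3(BJ)/def2-SVP raises the barrier, counted from the separated molecules, by 5.2 kcal/mol, both in electronic energy in the gas phase. The remaining level differs in both parts of its name, and here the calculation gives a 21.3 kcal/mol barrier in electronic energy above the separated molecules at M06-2X/def2-TZVP//B3LYP-D3(BJ)/def2-SVP in the gas phase. As for its shift, set against B3LYP-D3(BJ)/def2-SVP, M06-2X/def2-TZVP//B3LYP-D3(BJ)/def2-SVP raises the barrier, counted from the separated molecules, by 3.0 kcal/mol, both in electronic energy in the gas phase.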